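Bonds first, and I read them off this step: `CC(C)(C)n1cc(C#N)c2cc([CH:1]=[O:5])cnc21.[RuH2:3]<-1<-2(<-[P](CC[NH:6]1CC[P]2(C)C)(C)C)<-[C-]#[O+]>>CC(C)(C)n1cc(C#N)c2cc([CH2:1][O-:5])cnc21.[RuH+:3]<-1<-2(<-[C-]#[O+])<-[NH:6](CC[P]2(C)C)CC[P]1(C)C`

As the drawing has it, C1-H3 forms while Ru3-H3 breaks. H3 is the atom I must follow. What happens here is the shift of a hydride from a pincer complex of ruthenium to a carbonyl group, as far as the ion pair. I take the aldehyde as the acceptor: C1 and O5 form its carbonyl, on a pyridine ring fused to a pyrrole ring that carries a nitrile and a tert-butyl group. I set those groups aside, as the drawing leaves them untouched. O5 ends as an alkoxide, and the ruthenium centre ends as a cation. A neural network potential named OrbMol v2 supplied both geometries and energies.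

Now the metal. In the starting complex Ru3 bears carbon monoxide and an amine pincer with two dimethylphosphino arms. Ru3 carries a further hydride beside H3, and N6 of the pincer bears H6. The carbon monoxide stays on Ru3 through the step.

I ask what the drawing leaves open. Do the partners sit apart in the first minimum? What does H6 do while H3 travels? Does Ru3 let go of H3 in the second minimum? How far has H3 travelled at the transition state?

The two drawn molecules lie together as one complex at the start. H6 stays on N6, and at the end it holds O5 in an ion pair, and its own move was not followed. Though it is not drawn, at the end H3 is still held by Ru3 as well. No bond lengths are given for the start and the end, as too few were checked.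

I follow H3 first. C1-H3 is 1.64 Å in the transition state, and Ru3-H3 reads 1.75 Å in the transition structure. The angle Ru3-H3-C1 is 144° in the transition structure. Next I look at the carbonyl and the pincer. O5-C1 comes to 1.24 Å at the saddle point, and at the transition state Ru3-N6 reads 2.18 Å. Then I go to H6. N6-H6 is 1.03 Å at the saddle, and O5···H6 is 1.86 Å at the saddle. The angle N6-H6-O5 measures 153° at the saddle.

OrbMol v2 was fitted to ωB97M-V/def2-TZVPD, and a small network trained at this level on similar steps corrected its electronic energies. I now want the cost of the step: how tall is the climb, and where does it end? Gas-phase electronic energy is meant, measured from the starting minimum. The climb reaches a saddle point 3.6 kcal/mol above the start. The start is one located arrangement of the partners, in one conformer, which need not be the lowest. End minus start comes to -0.4 kcal/mol, and the two count as level. Electronic energies include no zero-point energy, and a hydrogen moves in this step.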